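`Br[C:9]([CH:6]=[CH2:5])=[CH2:1].c1ccc(CC[CH:2]=[O:4])cc1`

Let us start with what both reactions share. On the board is the diene `[CH2:5]=[CH:6][C:9](=[CH2:1])Br`, with its bromine on C9, and in each case an aldehyde whose carbonyl carbon is C2 and whose carbonyl oxygen is O4. Here is one of the two reactions in full: `Br[C:9]([CH:6]=[CH2:5])=[CH2:1].c1ccc(CC[CH:2]=[O:4])cc1>>Br[C:9]1=[CH:6][CH2:5][O:4][C@H:2](CCc2ccccc2)[CH2:1]1`. The diene ends C1 and C5 meet the carbonyl group: C1-C2 forms, C5-O4 forms, and a six-membered ring closes through C1, C2, O4, C5, C6 and C9. C2-O4 drops to a single bond, C1-C9 and C6-C5 drop to single bonds, and C9-C6 rises to a double bond. The bromine stays on C9.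

Now the one change. The aldehyde of the benzyl member is `[O:4]=[CH:2]CCc1ccccc1`, and that of the 4-methylphenyl member is `Cc1ccc(C[CH:2]=[O:4])cc1`. In both, C2 carries a methylene group. In the benzyl member that methylene bears a benzyl group, and in the 4-methylphenyl member it bears a 4-methylphenyl group. So the varied group sits on no atom that gains or loses a bond, but on a neighbour of one: the methylene lies between it and C2.

Does a change at that distance reach the barrier? Does it reach C1-C2, the new bond at C2? And does it reach C5-O4, across the forming ring?

The setting, unless another is named: electronic energy, ωB97M-V/def2-TZVP//B3LYP-D3(BJ)/def2-SVP, the gas phase, with a barrier measured from the separated molecules. Turning to the barrier itself, from the benzyl member to the 4-methylphenyl member the barrier in electronic energy above the separated molecules at ωB97M-V/def2-TZVP//B3LYP-D3(BJ)/def2-SVP in the gas phase goes down by 1.3 kcal/mol, from 25.2 kcal/mol to 23.9 kcal/mol.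

Now we look at each saddle point in turn. In each member the reacting atoms form a ring of six atoms, and the transition state is endo. The bond orders are of Wiberg's kind, in the IAO basis, at B3LYP-D3(BJ)/def2-SVP. We ask about C1-C2 to begin with, then C5-O4: how long is each at the transition state, how far have the two forming bonds come, and how evenly do they change? The two members are about the same in the C1-C2 distance, the C5-O4 distance, the mean share of their change in bond order that the two forming bonds have made and the synchronicity, all at the transition state.

And where along the path does each saddle point stand? The transition state is central in both members.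

Where does the step end, once the ring is closed? In the calculation, the reaction energy in electronic energy between the separate, relaxed molecules of the two sides at ωB97M-V/def2-TZVP//B3LYP-D3(BJ)/def2-SVP in the gas phase for the benzyl member, -30.0 kcal/mol, and that for the 4-methylphenyl member, -29.7 kcal/mol, are about the same.

We close with one further pair of barriers: the barrier in electronic energy above the separated molecules at B3LYP-D3(BJ)/def2-SVP in the gas phase for the 4-methylphenyl member, 17.7 kcal/mol, is lower than that for the benzyl member, 19.3 kcal/mol.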